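`C[c:6]1[n:11][n:10][cH:8][n:5][n:1]1.Br[C:4]#[CH:9]`

I start with what is drawn. The ring has six atoms, four of them nitrogen. A methyl group sits on C6, between N1 and N11. C8 carries hydrogen and lies between N5 and N10. The alkyne has bromine on C4 and hydrogen on C9.

The step as drawn: `C[c:6]1[n:11][n:10][cH:8][n:5][n:1]1.Br[C:4]#[CH:9]>>C[C@:6]12[N:11]=[N:10][C@H:8]([N:5]=[N:1]1)[CH:9]=[C:4]2Br`.

The step drawn here, read from left to right, is a Diels-Alder reaction of an azine with an alkyne.

Now I read off the bonds. Two bonds form: C6-C4 and C8-C9. C6-N1, C6-N11, N5-C8 and N10-C8 each drop to a single bond. N1-N5 and N11-N10 each rise to a double bond, and C4-C9 drops from a triple to a double bond.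

What would one expect from these structures? The forecaster judged the ring very electron-poor. It reasoned that breaking up that ring should cost little. The forecaster thought the methyl group on C6 would slightly weaken the ring as an acceptor. It reasoned that the bromine on C4 would make the alkyne a mediocre partner. The forecaster expected an accessible barrier above the most activated cases. For the whole step, the forecaster reasoned that two carbon-carbon sigma bonds would outweigh one alkyne pi bond and the delocalization of the ring. It expected the bicyclic frame to give some of that back. It expected a net exothermic step.

I need a number now, and I fix the terms: the level is ωB97M-V/def2-TZVP//B3LYP-D3(BJ)/def2-SVP in the gas phase, the energies are given in electronic energy and a barrier is counted from the separated molecules, unless something else is named. The calculation gives a barrier that comes to 20.1 kcal/mol in electronic energy above the separated molecules at ωB97M-V/def2-TZVP//B3LYP-D3(BJ)/def2-SVP in the gas phase. For the height of this climb, the blind forecast of 22.0 kcal/mol for the barrier in electronic energy above the separated molecules at ωB97M-V/def2-TZVP//B3LYP-D3(BJ)/def2-SVP in the gas phase proved 1.9 kcal/mol too high, which counts as a hit.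

I move through the kinds of energy, one at a time. With zero-point energy counted, I have a barrier that comes to 21.1 kcal/mol in electronic energy with zero-point energy above the separated molecules at ωB97M-V/def2-TZVP//B3LYP-D3(BJ)/def2-SVP in the gas phase. Enthalpy brings me to a barrier that comes to 20.1 kcal/mol in enthalpy above the separated molecules at ωB97M-V/def2-TZVP//B3LYP-D3(BJ)/def2-SVP in the gas phase. Free energy is next, and I write down a barrier that comes to 34.6 kcal/mol in free energy (harmonic, 1 atm) above the separated molecules at ωB97M-V/def2-TZVP//B3LYP-D3(BJ)/def2-SVP in the gas phase.

The low modes come next. The treatment after Grimme places each vibration's entropy between that of a harmonic oscillator and that of a free rotor, closer to the rotor the softer the vibration, while zero-point energy and enthalpy stay harmonic. Applying it, I reach a barrier that comes to 33.8 kcal/mol in free energy (low modes after Grimme, 1 atm) above the separated molecules at ωB97M-V/def2-TZVP//B3LYP-D3(BJ)/def2-SVP in the gas phase.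

The standard state remains. I note a barrier that comes to 32.7 kcal/mol in free energy (harmonic, 1 M) above the separated molecules at ωB97M-V/def2-TZVP//B3LYP-D3(BJ)/def2-SVP in the gas phase. With the low modes treated as well, I arrive at a barrier that comes to 31.9 kcal/mol in free energy (low modes after Grimme, 1 M) above the separated molecules at ωB97M-V/def2-TZVP//B3LYP-D3(BJ)/def2-SVP in the gas phase.

I keep the geometries and change the level. The barrier in electronic energy above the separated molecules in the gas phase, always with the saddle point and the minima on both sides as optimised at B3LYP-D3(BJ)/def2-SVP, comes to 15.5 kcal/mol at B3LYP-D3(BJ)/def2-SVP, 14.1 kcal/mol at B3LYP-D3(BJ)/6-31G(d), 17.2 kcal/mol at M06-2X/6-31G(d), 15.1 kcal/mol at PBE0-D3(BJ)/def2-TZVP and 20.1 kcal/mol at ωB97M-V/def2-TZVP. I compare each against the level of the geometry. Here, going from B3LYP-D3(BJ)/def2-SVP to B3LYP-D3(BJ)/6-31G(d)//B3LYP-D3(BJ)/def2-SVP, in electronic energy in the gas phase, lowers the barrier, counted from the separated molecules, by 1.4 kcal/mol. Then, going from B3LYP-D3(BJ)/def2-SVP to M06-2X/6-31G(d)//B3LYP-D3(BJ)/def2-SVP, in electronic energy in the gas phase, raises the barrier, counted from the separated molecules, by 1.7 kcal/mol. And going from B3LYP-D3(BJ)/def2-SVP to PBE0-D3(BJ)/def2-TZVP//B3LYP-D3(BJ)/def2-SVP, in electronic energy in the gas phase, moves the barrier, counted from the separated molecules, by 0.4 kcal/mol: the two values count as about the same.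

Now I turn to where the step leads. The path closes on a reaction energy of -40.5 kcal/mol in electronic energy between the minima at the two ends of the path at ωB97M-V/def2-TZVP//B3LYP-D3(BJ)/def2-SVP in the gas phase. I also note a reaction energy of -39.6 kcal/mol in electronic energy between the minima at the two ends of the path at B3LYP-D3(BJ)/def2-SVP in the gas phase. The step has a reaction energy of -44.7 kcal/mol in electronic energy between the separate, relaxed molecules of the two sides at ωB97M-V/def2-TZVP//B3LYP-D3(BJ)/def2-SVP in the gas phase. The blind forecast of -25.0 kcal/mol for the reaction energy in electronic energy between the separate, relaxed molecules of the two sides at ωB97M-V/def2-TZVP//B3LYP-D3(BJ)/def2-SVP in the gas phase proved 19.7 kcal/mol too high.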